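`O=c1o[cH:8][cH:2][cH:6][cH:9]1.COC[CH:7]=[CH2:3]>>COC[C@@H:7]1[C@H:9]2C(=O)O[C@H:8]([CH:2]=[CH:6]2)[CH2:3]1`

`O=c1o[cH:8][cH:2][cH:6][cH:9]1.C1CC1[CH:7]=[CH2:3]>>O=C1O[C@@H:8]2[CH:2]=[CH:6][C@H:9]1[C@@H:7](C1CC1)[CH2:3]2`

The pair shown is made of two reactions of a single class: each time, from left to right as drawn, a Diels-Alder reaction of a 2-pyrone with an alkene.

The single change between the two structures is the group on C7: a methoxymethyl group in the methoxymethyl member, a cyclopropyl group in the cyclopropyl member. The left-hand side of each reaction holds two molecules. One is the pyrone, a six-membered ring of the ring oxygen, the carbonyl carbon, C8, C2, C6 and C9, drawn with double bonds between C8 and C2 and between C6 and C9. The other is the alkene, whose double bond joins C7 to the methylene end C3. The right-hand side holds one bicyclic molecule, in which C8 and C9 are the bridgeheads of three two-atom bridges: C2 and C6, the ring oxygen and the carbonyl carbon, and C3 and C7. In both members, C9-C7 and C8-C3 are new bonds. C7-C3, C9-C6 and C2-C8 each drop to a single bond, and C6-C2 rises to a double bond. On both sides the changed group stands on C7, itself an atom whose bonds change. The methoxymethyl group is attached through its methylene carbon, with its oxygen further off, and the cyclopropyl group through a carbon of its three-membered ring.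

The four reaction energies are electronic energies, computed at B3LYP-D3(BJ)/def2-SVP; a difference of 1.0 kcal/mol or less is too close to call; above that, the lower reaction energy is the more negative or less positive one; a reaction energy is, for both members, the difference between the separate, relaxed molecules of the two sides, left-hand side subtracted from right-hand side; the structures of reactants and products were optimised once, in the gas phase, and both media use them.

In the gas phase the methoxymethyl member shows a reaction energy of -27.8 kcal/mol, the cyclopropyl member one of -25.6 kcal/mol, so that the methoxymethyl member lies 2.2 kcal/mol lower.

For the reaction energy in a conductor-like polarizable continuum model of acetonitrile the calculation returns -26.9 kcal/mol for the methoxymethyl member and -24.7 kcal/mol for the cyclopropyl member, so that the methoxymethyl member lies 2.2 kcal/mol lower.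

The difference, the cyclopropyl member's reaction energy less the methoxymethyl member's, is what a formal exchange would cost or give: the cyclopropyl member's reaction forwards together with the methoxymethyl member's backwards.

The step from the gas phase to the conductor-like model of acetonitrile changes the reaction energy of the methoxymethyl member by +0.9 kcal/mol and that of the cyclopropyl member by +0.9 kcal/mol; the difference is +2.2 kcal/mol both times: unchanged to the tenth.

In this class, where 168 pairs of 123 reactions are counted, a pair's difference changes by a median of 0.4 kcal/mol, against 0.9 kcal/mol for a reaction energy alone, both as sizes; in eight pairs out of ten the change is 0.8 kcal/mol or less; for the 118 pairs that can be ranked in the gas phase, the ranking in the conductor-like model of acetonitrile is the same in 110, reversed in none and too close to call in 8; this pair was itself counted for the class.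

Looking ahead to the next pair of this class, take the difference in the conductor-like model of acetonitrile to be its value in the gas phase: within 0.8 kcal/mol of that value eight times out of ten; in 110 of the 118 ranked pairs the lower member stays the same; one reaction energy alone shifts by 0.9 kcal/mol in the median, at least double the 0.4 kcal/mol of a difference; the accuracy of the continuum model is not what these counts test.

In this pair the difference is the same to the tenth at both settings, within the rule's 0.8 kcal/mol; in the gas phase as in the conductor-like model of acetonitrile, the lower reaction energy belongs to the methoxymethyl member.

How often such an estimate holds was counted on some computed cases of the class; for further cases it may hold less often.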